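`CC(=O)[CH:4]=[N+:2]=[N-:6].C[C:3](C)=[N:8]CC#N`

Two bonds have to be made in this step, C4-C3 and N6-N8, and you can see both in the reaction as drawn: `CC(=O)[CH:4]=[N+:2]=[N-:6].C[C:3](C)=[N:8]CC#N>>CC(=O)[C@@H:4]1[N:2]=[N:6][N:8](CC#N)[C:3]1(C)C`. Take the two molecules one at a time. In the diazo compound on the left, C4 carries one hydrogen and an acetyl group, and it is joined to N2, which in turn is joined to the terminal atom N6. In the imine on the right, C3 carries two methyl groups and a double bond to N8, and N8 carries a cyanomethyl group. As drawn, from left to right, this step is a 1,3-dipolar cycloaddition of a diazo compound to an imine.

Now read the other side of the arrow. C4 is bonded to C3, N6 is bonded to N8, and a ring of five atoms stands there: C4, N2, N6, N8 and C3. Nothing has to be cut in two: C4-N2 drops to a single bond and C3-N8 drops to a single bond. C4 keeps its hydrogen and its acetyl group, C3 keeps its two methyl groups, and N8 keeps its cyanomethyl group. N2 and N6 stand in the ring joined by a double bond. Keep that ring in view as we go.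

Before we walk the path, note that energies are given in electronic energy at B3LYP-D3(BJ)/def2-SVP in the gas phase, unless something else is named, and a barrier is counted from the complex of the two partners. Note too that the bond orders are of Wiberg's kind, in the IAO basis. What do you have to find out from here? Two things: the height of the barrier and the place of the transition state on the path.

How high is the barrier? The calculation gives a 30.6 kcal/mol barrier in electronic energy above the complex of the two partners at B3LYP-D3(BJ)/def2-SVP in the gas phase. Right beside it stands a 32.1 kcal/mol barrier in electronic energy above the complex of the two partners at ωB97M-V/def2-TZVP//B3LYP-D3(BJ)/def2-SVP in the gas phase.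

Where does the transition state lie? The transition state comes at 44% of the stretch of the path in which the bonds change. And how far have the bond changes come by then? Judged by how far the bond changes have come at the transition state, 41% on average (under 40% early, over 60% late), the transition state is central; the per cent of the stretch says where it lies on the way, which is another measure. The path runs in one stage.

Now look at C4 and C3, and at N6 and N8. 44% into the stretch of the path in which the bonds change, the electronic energy at B3LYP-D3(BJ)/def2-SVP in the gas phase stands at 30.6 kcal/mol above the complex of the two partners; C4-C3 is 2.08 Å long (bond order 0.46), N6-N8 is 2.06 Å long (0.39). Stay with the same four atoms, C4, C3, N6 and N8. 75% into that stretch the energy stands at 16.1 kcal/mol; C4-C3 is 1.69 Å long (bond order 0.86), N6-N8 is 1.76 Å long (0.77). The point at 75% of that stretch is not the path's end: its energy stands 21.0 kcal/mol above the minimum at the product end of the path. The step carries a reaction energy in electronic energy between the minima at the two ends of the path at B3LYP-D3(BJ)/def2-SVP in the gas phase that comes to -4.9 kcal/mol.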